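Start with what stands on the reacting atoms. In `CC(=O)/[CH:5]=[N+:4](/C)[O-:3]` the carbon C5 carries one hydrogen and an acetyl group, N4 carries a methyl group and a formal positive charge, and O3 carries the formal negative charge. In `COC(=O)[C:8]#[C:1]C(F)(F)F` the triple bond C1-C8 has a trifluoromethyl group on C1 and a methyl ester group on C8. The product `COC(=O)[C:8]1=[C:1](C(F)(F)F)[C@H:5](C(C)=O)[N:4](C)[O:3]1` is a five-membered ring. To get there, C5-C1 forms and O3-C8 forms, C5-N4 drops to a single bond, and the alkyne carbons end up joined by a double bond inside the ring. At the saddle point the reacting atoms C1, C8, O3, N4 and C5 make a ring of five atoms.

How high is the barrier to this ring closure? And which barrier is meant, given that one saddle point can be quoted in several kinds of energy and from two starting points? A convention is needed at this point: unless something else is named, an energy here is an electronic energy at ωB97M-V/def2-TZVP on geometries from B3LYP-D3(BJ)/def2-SVP in the gas phase, and a barrier is counted from the separated molecules.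

On that footing the calculation gives a barrier of 5.4 kcal/mol in electronic energy above the separated molecules at ωB97M-V/def2-TZVP//B3LYP-D3(BJ)/def2-SVP in the gas phase. What comes of it when the vibrations are let in? With zero-point energy the result is a barrier of 6.1 kcal/mol in electronic energy with zero-point energy above the separated molecules at ωB97M-V/def2-TZVP//B3LYP-D3(BJ)/def2-SVP in the gas phase. The enthalpy of activation is the heat content of the transition state minus that of the starting materials, thermal terms included. For this pair of molecules it comes out as a barrier of 5.8 kcal/mol in enthalpy above the separated molecules at ωB97M-V/def2-TZVP//B3LYP-D3(BJ)/def2-SVP in the gas phase.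

The free energy is the next kind to ask about. Here the computed value is a barrier of 20.1 kcal/mol in free energy (harmonic, 1 atm) above the separated molecules at ωB97M-V/def2-TZVP//B3LYP-D3(BJ)/def2-SVP in the gas phase. Treating the soft vibrations in another way leads to a barrier of 20.7 kcal/mol in free energy (low modes after Grimme, 1 atm) above the separated molecules at ωB97M-V/def2-TZVP//B3LYP-D3(BJ)/def2-SVP in the gas phase. Changing the standard state as well, the same saddle point shows a barrier of 18.8 kcal/mol in free energy (low modes after Grimme, 1 M) above the separated molecules at ωB97M-V/def2-TZVP//B3LYP-D3(BJ)/def2-SVP in the gas phase.

Now the other question: from where is the climb counted? The two molecules form a complex on their way to the saddle point, and that complex is a starting point of its own. Counted from there, the optimised structures give a barrier of 14.5 kcal/mol in electronic energy above the complex of the two partners at ωB97M-V/def2-TZVP//B3LYP-D3(BJ)/def2-SVP in the gas phase. For the free energy from that same complex the answer is a barrier of 15.0 kcal/mol in free energy (low modes after Grimme, 1 atm) above the complex of the two partners at ωB97M-V/def2-TZVP//B3LYP-D3(BJ)/def2-SVP in the gas phase. How far apart do the two zeros lie on the geometry level itself? As for that, counted from the complex of the two partners the barrier in electronic energy at B3LYP-D3(BJ)/def2-SVP in the gas phase is 12.4 kcal/mol higher than counted from the separated molecules. Keep basis-set superposition in mind: with a double-zeta basis, partners that sit close use each other's basis functions, so the complex and the saddle point both come out a few kcal/mol too low relative to the separated molecules.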